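`c1ccc(-[c:3]2[n:4][cH:5][cH:10][n:11][n:8]2)cc1.C[Se][CH:2]=[CH2:1]>>C[Se][C@@H:2]1[C@H:10]2[CH:5]=[N:4][C@:3](c3ccccc3)([N:8]=[N:11]2)[CH2:1]1`

`C[c:3]1[n:4][cH:5][cH:10][n:11][n:8]1.C[Se][CH:2]=[CH2:1]>>C[Se][C@@H:2]1[C@H:10]2[CH:5]=[N:4][C@:3](C)([N:8]=[N:11]2)[CH2:1]1`

Read from left to right, both reactions drawn here are of one class: each is a Diels-Alder reaction of an azine with an alkene or allene.

What stays the same in both reactions: the alkene partner, methyl vinyl selenide, with a methylseleno group on C2 and a bare methylene end at C1. The other partner is a triazine in both, a six-membered ring of three nitrogens and three carbons. Going round the ring: C3, N4, C5, C10, N11, N8, and back to C3. C5 and C10 each carry one hydrogen. In both reactions two bonds form, C3-C1 and C10-C2, so the alkene spans the ring across C3 and C10. No bond is drawn as breaking. The rest is a reshuffle of bond orders: C1-C2 drops to a single bond, N8-N11 rises to a double bond and N4-C5 rises to a double bond, while C3-N4, C3-N8, N11-C10 and C5-C10 end up as single bonds. The one group that changes sits on C3: the phenyl member has a phenyl group there, the methyl member a methyl group. That puts the changed group directly on an atom that gains a bond. Each product is bicyclic, with C3 and C10 linked by three bridges: N4-C5, N8-N11 and C1-C2.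

The barriers are given in electronic energy, in the gas phase; a gap is called only where it is larger than 1.0 kcal/mol; the zero of both barriers is the separated molecules; both levels use one set of geometries, optimised at B3LYP-D3(BJ)/def2-SVP. For the phenyl member the barrier at B3LYP/def2-SVP is 29.9 kcal/mol, for the methyl member it is 28.1 kcal/mol: the methyl member has the lower barrier, by 1.8 kcal/mol. At B3LYP-D3(BJ)/def2-SVP, the phenyl member has a barrier of 18.0 kcal/mol and the methyl member one of 17.2 kcal/mol; with 0.8 kcal/mol between the two, the barriers are too close to call. The phenyl member's barrier moves by -11.9 kcal/mol from B3LYP/def2-SVP to B3LYP-D3(BJ)/def2-SVP, the methyl member's by -10.9 kcal/mol; with its sign, as the methyl member's barrier less the phenyl member's, the gap reads -1.8 kcal/mol and then -0.8 kcal/mol: a move of 1.0 kcal/mol. Among 319 counted pairs that 277 reactions of the class form, 10.9 kcal/mol is the median size of a barrier's move and 0.9 kcal/mol that of a gap's; eight of ten gaps move by 2.1 kcal/mol or less; the order that is called at B3LYP/def2-SVP, in 210 pairs, stands at B3LYP-D3(BJ)/def2-SVP in 143, is turned round in 3 and is too close to call in 64; the class's count takes in this pair too. Should a further pair of this class come up, the estimate of the gap at B3LYP-D3(BJ)/def2-SVP is the gap at B3LYP/def2-SVP, to within 2.1 kcal/mol in eight cases of ten; a single barrier is another matter: its median move, 10.9 kcal/mol, is at least twice the gap's, 0.9 kcal/mol; how true either level is lies outside these numbers. Worked on this pair: a move of 1.0 kcal/mol, within the allowance of 2.1 kcal/mol; the order of the two is called at B3LYP/def2-SVP and too close to call at B3LYP-D3(BJ)/def2-SVP.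

How often such an estimate holds was counted on some computed cases of the class; for further cases it may hold less often.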